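In `O=[CH:8][NH:1][C:7](O)=[O:9]>>[H]/[N:1]=[C:7](\O)[O:9][CH:8]=O`, the bond to be made is C8-O9 and the bond to be broken is N1-C8. A carbon-oxygen bond forms, a carbon-nitrogen bond breaks, a carbon-nitrogen single bond becomes a double bond and a carbon-oxygen double bond becomes a single bond: this step and the other members of its class, steps that start from one molecule, taken from two public data sets and computed anew, share this pattern of bonds. In the steps of one class the same bonds change and the same ones share an atom; the members have at most 10 non-hydrogen atoms.

What is the starting molecule? It is a carbamic acid with a formyl group on its nitrogen. N1 bears one hydrogen and stands between two carbons, C7 and C8.

What sits on those two carbons? C8 is the formyl carbon: it bears one hydrogen and a double bond to an unlabelled oxygen. C7 is the acid carbon: it bears a hydroxyl group and a double bond to O9.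

Which group changes its partner? The formyl group is bound to N1 in the reactant and to O9 in the product.

Which bonds change only in order? N1-C7 rises to a double bond, and C7-O9 drops to a single bond.

What is new in the product? It is an open chain with an imine nitrogen at one end: N1 now bears its hydrogen and its double bond to C7, with C7 as its one carbon partner. O9 now stands as an oxygen between two carbons, C7 and C8, and C7 bears three heteroatoms, N1, O9 and the hydroxyl oxygen.

What do the reacting atoms form at the saddle point? N1, C7, O9 and C8 form a ring of four atoms there.

Measured from the minimum at the reactant end of the path, the two barriers share one level, B3LYP-D3(BJ)/def2-SVP, which also gave geometries and harmonic frequencies; the gas counts as ideal, 1 atm, 298.15 K; in this class one molecule passes through the saddle point. To the electronic barrier are added the changes in zero-point energy and thermal enthalpy and the entropy term, which is minus the temperature times the change in entropy. In free energy the barrier of this step reads 48.3 kcal/mol, in electronic energy 49.7 kcal/mol: they differ by the correction, -1.4 kcal/mol. Among 111 steps of this class the correction runs from -3.1 kcal/mol to -1.1 kcal/mol in four cases of five, with -2.3 kcal/mol as its median; the step told here lies inside that range. On a further step of the class take 2.3 kcal/mol off the electronic barrier and keep a margin of 1.2 kcal/mol: that held in at least four of five counted steps. Checked on this step itself: 47.4 kcal/mol from the rule, 48.3 kcal/mol from the calculation, a distance of 0.9 kcal/mol, inside the margin.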